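I read the groups off the drawing: `C(=C(C)C)Cc1cc(CC=C(C)C)cc2c1[nH]c(c2C[C@@H]1NC([C:6](=[CH2:5])NC1=O)=O)C(C)(C=C)C.[C:4](C)(C)C>>C=CC(C)(C)c1c(C[C@H]2C(N[C:6]([CH2:5][C:4](C)(C)C)C(=O)N2)=O)c2cc(CC=C(C)C)cc(c2[nH]1)CC=C(C)C`. C5 is a methylene end, double-bonded to C6. C6 sits in a ring, between a carbonyl carbon and a ring nitrogen. C4 is the radical carbon of the tert-butyl radical, and it carries three methyl groups. One bond forms: C5-C4. C6-C5 turns into a single bond. In the product C6 carries the unpaired electron. In kind, the step is an attack of a carbon radical at the methylene carbon of an alkene that bears a carbonyl group.

From the structures one would expect a strongly exothermic step. The forecaster reasoned that the carbonyl group and the ring nitrogen would both stabilise the unpaired electron on C6. It reasoned that the nucleophilic radical should give charge to the electron-poor alkene end. Both points should give an early transition state with a long forming bond and a low barrier. The forecaster thought that the radical would lose some contact with the large substrate in facing C5. That loss should add somewhat to the barrier.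

I look at the saddle point now. The optimised structure shows C5-C4 measuring 2.41 Å in the transition structure, next to a C6-C5 distance of 1.34 Å at the saddle. On the forming bond, the guess of 2.36 Å for C5-C4 came out 0.05 Å too short. Beside these I set a C6-C5 distance of 1.33 Å at the start of the path. I also note a C5-C4 distance of 1.55 Å at the end of the path and a C6-C5 distance of 1.48 Å in the path's last minimum.

I need an energy now. Gas-phase electronic energy is meant, measured from the partners' complex. Behind the structures and energies stands a neural network potential named OrbMol v2.

What is the barrier? The calculation shows a barrier of 1.6 kcal/mol. The blind forecast of 6.0 kcal/mol for the barrier was 4.4 kcal/mol too high. Where does the step finish? For the whole step I have a reaction energy of -34.3 kcal/mol, from start to end of the path. One conformer and arrangement of the partners was followed, and a lower one may exist. The potential was trained to match ωB97M-V with def2-TZVPD.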